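Let us put the two molecules on the board and simply look at them: the diene `C/[CH:1]=[CH:6]/[CH:3]=[CH2:9]` and the aldehyde `Fc1ccc(C[CH:7]=[O:2])cc1`. The diene carries a methyl group on C1, at one terminus, and its other terminus, C9, is a bare methylene end. C6 and C3 stand between those two termini and bear hydrogen alone. In the aldehyde, C7 bears one hydrogen and a benzyl group whose ring has a fluorine opposite the side chain, and O2 is bonded to C7 alone.

We can join the ends in two ways. One way is `C/[CH:1]=[CH:6]/[CH:3]=[CH2:9].Fc1ccc(C[CH:7]=[O:2])cc1>>C[C@@H:1]1[CH:6]=[CH:3][CH2:9][O:2][C@H:7]1Cc1ccc(F)cc1`: C1-C7 forms and C9-O2 forms. We call that pairing ortho, and in the ring `C[C@@H]1C=CCO[C@H]1Cc1ccc(F)cc1` the methyl-bearing carbon is bonded directly to the benzyl-bearing carbon. The other way is `C/[CH:1]=[CH:6]/[CH:3]=[CH2:9].Fc1ccc(C[CH:7]=[O:2])cc1>>C[C@H:1]1[CH:6]=[CH:3][CH2:9][C@H:7](Cc2ccc(F)cc2)[O:2]1`: C9-C7 forms and C1-O2 forms. That pairing is meta, and in the ring `C[C@H:1]1[CH:6]=[CH:3][CH2:9][C@H:7](Cc2ccc(F)cc2)[O:2]1` both of those carbons are bonded to the ring oxygen. Each pairing has an exo path and an endo path, and the endo paths lead to `C[C@H:1]1[CH:6]=[CH:3][CH2:9][O:2][C@H:7]1Cc1ccc(F)cc1` and `C[C@@H:1]1[CH:6]=[CH:3][CH2:9][C@H:7](Cc2ccc(F)cc2)[O:2]1`. That makes four paths from the same two molecules, and on each of them the reacting atoms form a ring of six atoms at the transition state. In the drawn rings, C6-C3 rises to a double bond, and C1-C6, C3-C9 and C7-O2 drop to single bonds.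

The forecaster reasoned that the methyl group on C1 would push electron density along the diene toward C9. The forecaster judged that C7 would be the electron-poor site and that O2 would be the electron-rich one. It expected that C9 would pair with C7 and C1 with O2. The forecaster argued that the ortho pairing would be mismatched and that its barriers should be clearly higher. Within the meta pair the forecaster expected that attraction between the fluorophenyl ring and the diene would place endo a little below exo. Within the ortho pair the forecaster thought that the methyl and benzyl groups would touch directly on the endo path and that endo ortho should stand above exo ortho as the highest of the four.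

Unless something else is named, an energy here is an electronic energy at ωB97M-V/def2-TZVP on geometries from B3LYP-D3(BJ)/def2-SVP in the gas phase and a barrier is counted from the separated molecules. For the sequence of the four, the blind forecast that the barriers would rise in the order the endo meta path, the exo meta path, the exo ortho path and the endo ortho path does not hold: in rising order of the barrier in electronic energy above the separated molecules at ωB97M-V/def2-TZVP//B3LYP-D3(BJ)/def2-SVP in the gas phase: the endo meta path, 20.6 kcal/mol, and the exo meta path, 21.4 kcal/mol, about the same; the endo ortho path, 24.7 kcal/mol; the exo ortho path, 26.2 kcal/mol.

Let us stay with the two meta paths for a moment. The barrier in electronic energy above the separated molecules at ωB97M-V/def2-TZVP//B3LYP-D3(BJ)/def2-SVP in the gas phase of the exo meta path and that of the endo meta path lie 0.8 kcal/mol apart, which counts as about the same. The endo meta path and the exo meta path lie too close to name a winner. Setting the two endo paths side by side, the barrier in electronic energy above the separated molecules at ωB97M-V/def2-TZVP//B3LYP-D3(BJ)/def2-SVP in the gas phase of the endo ortho path lies 4.1 kcal/mol above that of the endo meta path.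

Now we go to the saddle points themselves, with one convention on the board: by bond order is meant the Wiberg bond order in the IAO basis, by charge the IAO charge, at B3LYP-D3(BJ)/def2-SVP. As for position along the path, the transition state is central in all four paths. We begin with the endo meta path, where C9-C7 has made 51% of its change in bond order at the transition state of the endo meta path and C1-O2 has made 31% of its change in bond order. At the transition state of the endo meta path, C1-O2 is less advanced than C9-C7. The exo meta path reports on the same two bonds: C9-C7 has made 49% of its change in bond order at the transition state of the exo meta path, and C1-O2 has made 33% of its change in bond order. We cross over to the ortho pairing with its own two bonds. For exo ortho, C1-C7 has made 46% of its change in bond order at the transition state of the exo ortho path, and C9-O2 has made 39% of its change in bond order. For endo ortho, C1-C7 has made 49% of its change in bond order at the transition state of the endo ortho path, and C9-O2 has made 39% of its change in bond order.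

Next we write the charges beside those bonds. The carbons of the new bonds on the endo meta path carry a charge of -0.29 e on C9 at the transition state of the endo meta path, a charge of 0.03 e on C1 and a charge of 0.17 e on C7. Those on the exo ortho path carry a charge of -0.14 e on C1 at the transition state of the exo ortho path, a charge of -0.12 e on C9 and a charge of 0.15 e on C7. Then we come to the oxygen. In the calculation, O2 carries a charge of -0.49 e on O2 at the transition state of the endo meta path and a charge of -0.47 e on O2 at the transition state of the exo meta path. On the ortho side it carries a charge of -0.44 e on O2 at the transition state of the exo ortho path and a charge of -0.45 e on O2 at the transition state of the endo ortho path. Does the charge on O2 at the transition state go along with the barrier here?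

Among the four paths, in every pair that differs in both, the lower barrier in electronic energy above the separated molecules at ωB97M-V/def2-TZVP//B3LYP-D3(BJ)/def2-SVP in the gas phase goes with the more negative charge on O2 at the transition state; in two further pairs the barrier differs though that charge does not.

Now we turn to the four ring products. In rising order of the reaction energy in electronic energy between the separate, relaxed molecules of the two sides at ωB97M-V/def2-TZVP//B3LYP-D3(BJ)/def2-SVP in the gas phase: the endo meta path, -29.6 kcal/mol, and the exo meta path, -28.9 kcal/mol, about the same; the exo ortho path, -26.9 kcal/mol, and the endo ortho path, -26.6 kcal/mol, about the same. Does the reaction energy go along with the barrier here?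

Among the four paths, in every pair that differs in both, the lower barrier in electronic energy above the separated molecules at ωB97M-V/def2-TZVP//B3LYP-D3(BJ)/def2-SVP in the gas phase goes with the lower reaction energy between the separate, relaxed molecules of the two sides; in one further pair the barrier differs though the reaction energy does not.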